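Exam question: trace the step `N#CC[N:8]=[N+:6]=[N-:4].CC(=O)c1ccc([C:9]#[C:3]C)cc1>>CC(=O)c1ccc(-[c:9]2[n:8](CC#N)[n:6][n:4][c:3]2C)cc1` along its path, and state where its transition state lies and how high its barrier stands.

Two bonds have to be made, N8-C9 and N4-C3, and the reaction as drawn breaks none. N8-N6, N6-N4 and C9-C3 stay in place as links of the new ring. The azide is a chain of three nitrogen atoms: N8 carries the cyanomethyl group, N6 stands in the middle, and N4 is the free end of the chain. The other reactant holds a carbon-carbon triple bond between C9 and C3. C9 is attached to a benzene ring, which carries an acetyl group para to it, and C3 carries a methyl group. N8, with its cyanomethyl group, becomes bonded to the carbon that bears the benzene ring, and N4 to the carbon that bears the methyl group. The product as drawn holds a ring of five atoms, in the sequence N8, N6, N4, C3 and C9, closed by the bond back to N8. The acetyl group and the cyano group stand outside the bonds that change.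

As drawn, from left to right, this step is a 1,3-dipolar cycloaddition of an azide to an alkyne.

The path is followed through the four atoms N8, C9, N4 and C3. Here the level is B3LYP-D3(BJ)/def2-SVP in the gas phase, energies are told in electronic energy and a barrier is measured from the complex of the two partners, save where something else is named. By bond order is meant the Wiberg bond order in the IAO basis, by charge the IAO charge.

Take the pair N8 and C9 and the pair N4 and C3: the point at 2% of the stretch of the path in which the bonds change has an electronic energy at B3LYP-D3(BJ)/def2-SVP in the gas phase of 14.9 kcal/mol above the complex of the two partners, with 2.49 Å for N8-C9 (bond order 0.06), 2.47 Å for N4-C3 (0.08).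

Where on the path does the transition state lie? The transition state is reached at 28% of the stretch of the path in which the bonds change.

How high does it stand? The calculation finds a 21.4 kcal/mol barrier in electronic energy above the complex of the two partners at B3LYP-D3(BJ)/def2-SVP in the gas phase. Beside it stands a 24.9 kcal/mol barrier in electronic energy above the complex of the two partners at ωB97M-V/def2-TZVP//B3LYP-D3(BJ)/def2-SVP in the gas phase.

How far have N8-C9 and N4-C3 come at the transition state, taken as a pair? The two forming bonds have made 22% of their change in bond order at the transition state, on average: by that measure (under 40% early, over 60% late) it is early; where it lies on the way, in per cent of the stretch, is another measure. Along the path the bonds change in one stage.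

Look once more at N8-C9 and N4-C3: the point at 96% of the stretch of the path in which the bonds change has an electronic energy at B3LYP-D3(BJ)/def2-SVP in the gas phase of 45.0 kcal/mol below the complex of the two partners, with 1.46 Å for N8-C9 (bond order 1.12), 1.40 Å for N4-C3 (1.24).

The path goes on beyond the point at 96% of that stretch: the energy there is still 17.8 kcal/mol above the minimum at the product end of the path. The step as drawn comes out at a -62.8 kcal/mol reaction energy in electronic energy between the minima at the two ends of the path at B3LYP-D3(BJ)/def2-SVP in the gas phase.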